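Which groups sit at the reacting atoms of `CC[C:2]#[N+:7][O-:9].CO/[CH:8]=[CH:3]/C=O>>CC[C:2]1=[N:7][O:9][C@H:3](C=O)[C@H:8]1OC`? C2 carries an ethyl group and a triple bond to N7, and N7 is bonded to O9. C8 carries a methoxy group and C3 a formyl group, each with one hydrogen as well, and these two groups are drawn on opposite sides of the double bond C8-C3.

As drawn, from left to right, this step is a 1,3-dipolar cycloaddition of a nitrile oxide to an alkene.

What stands on each side? On the left are two molecules: the nitrile oxide `CC[C:2]#[N+:7][O-:9]`, with a formal plus charge on N7 and a formal minus charge on O9, and the alkene `CO/[CH:8]=[CH:3]/C=O`, an open chain that ends in its aldehyde. On the right is one molecule, `CC[C:2]1=[N:7][O:9][C@H:3](C=O)[C@H:8]1OC`, with no formal charges. Its ring has five atoms: C2, N7, O9, C3 and C8.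

Which bonds are new? C2-C8 forms between the nitrile carbon and the methoxy-bearing carbon, and O9-C3 forms between the oxygen and the formyl-bearing carbon.

Which bonds are gone? As drawn, no link between two atoms is lost. C2-N7, triple on the left, is a double bond on the right, and C8-C3 drops to a single bond.

What is new at C3 and C8? Both are alkene carbons on the left and are drawn as stereocentres on the right.

Reaction energies are differences between the separate, relaxed molecules of the two sides; the comparison is of electronic energies in the gas phase; only the level of the energy changes: the geometries are those of B3LYP-D3(BJ)/def2-SVP.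

For this step the calculation gives a reaction energy of -29.6 kcal/mol at B3LYP-D3(BJ)/def2-SVP and of -37.2 kcal/mol at ωB97M-V/def2-TZVP; that is a shift of -7.6 kcal/mol.

Over 1,539 counted steps of this class, the median shift is -7.2 kcal/mol and eight of ten fall between -9.6 kcal/mol and -5.8 kcal/mol; among those counted, this step lies inside that span.

As to a further step of the class, take 7.2 kcal/mol off its reaction energy at B3LYP-D3(BJ)/def2-SVP to estimate the one at ωB97M-V/def2-TZVP, allowing 2.4 kcal/mol (how far the span above reaches from its median); that margin is on the change of level alone.

On this step: -29.6 kcal/mol less 7.2 kcal/mol gives -36.8 kcal/mol, where ωB97M-V/def2-TZVP gives -37.2 kcal/mol, a gap of 0.4 kcal/mol, inside the margin.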